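The forecaster thought first of a hydroxyamino nitrogen that changes its seat. In the starting material `C/[N:1]=[C:5](/N)[C:7](=[O:2])[NH:4]O`, N4 hangs on the carbonyl carbon C7, and C7 is joined through C5 to the imine nitrogen N1, which carries a methyl group. In the product `C[N:1]([C:5](N)=[C:7]=[O:2])[NH:4]O`, N4 sits on N1. Read off the drawings, N4-C7 breaks and N4-N1 forms. C7 is left with only C5 and O2 as neighbours, and C5 keeps its amino group throughout. The four atoms N1, C5, C7 and N4 have to close up into a ring of four at the transition state.

The forecaster reasoned that the new nitrogen-nitrogen bond would be a weak one. It reasoned that an amide-type carbonyl would be given up for a cumulated ketene, so the climb should be costly. The forecaster argued that a four-membered ring should be a poor arrangement for handing N4 over, since the lone pair on N1 would have to reach N4 from an awkward direction. The amino group on C5 and the methyl group on N1 were expected to give some relief. From the energy cost of the step the forecaster concluded that the transition state should look like the product. It pictured the old bond to C7 as stretched out, and it expected the new bond to N1 to be largely made.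

Now to what the calculation says about the geometry. The bond that must go starts from N4-C7 measuring 1.35 Å at the reactant end of the path. The optimised saddle point has N4-C7 measuring 1.56 Å at the transition state. On this distance, the forecast of 1.98 Å for N4-C7 was 0.42 Å too long. The other side of the ring is the new contact, and there the same structure shows N4-N1 measuring 1.77 Å. The forecast of 1.82 Å for N4-N1 was 0.05 Å too long, which counts as a hit. For reference, the finished bond appears as N4-N1 measuring 1.40 Å at the product end of the path.

Lengths tell only part of how far a bond has come, and bond orders tell the rest. A word on terms: by bond order is meant the Wiberg bond order in the IAO basis, by charge the IAO charge, at B3LYP-D3(BJ)/def2-SVP. In these terms the saddle point carries N4-N1 with a bond order of 0.62 at the transition state and N4-C7 with a bond order of 0.78. Set against the two ends of the path, N4-N1 has covered 59% of the way to its product bond order, and N4-C7 has covered 39% of the way to its product bond order. Across the pair, the two forming and breaking bonds have made 49% of their change in bond order on average. As to where on the path the saddle point lies, the blind forecast that the transition state would be late does not hold: the transition state is central.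

What remains is the height of the climb. For the convention, energies are given in electronic energy at ωB97M-V/def2-TZVP//B3LYP-D3(BJ)/def2-SVP in the gas phase, unless something else is named, and a barrier is counted from the minimum at the reactant end of the path. The shift of N4 from C7 to N1 comes out with an 86.2 kcal/mol barrier in electronic energy above the minimum at the reactant end of the path at ωB97M-V/def2-TZVP//B3LYP-D3(BJ)/def2-SVP in the gas phase. Against that figure, the blind forecast of 50.0 kcal/mol for the barrier in electronic energy above the minimum at the reactant end of the path at ωB97M-V/def2-TZVP//B3LYP-D3(BJ)/def2-SVP in the gas phase was 36.2 kcal/mol too low.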